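`COC(OC)[C:4](=[CH2:3])[CH2:2][O:5][C:1](C)=[S:9]`

Find two bonds for me, S9-C3 and O5-C2, in this reaction: `COC(OC)[C:4](=[CH2:3])[CH2:2][O:5][C:1](C)=[S:9]>>COC(OC)[C:4]([CH2:3][S:9][C:1](C)=[O:5])=[CH2:2]`. The step drawn here, read from left to right, is a [3,3] rearrangement of an O-allylic thiono compound to the S-allylic thiolo compound, drawn as one step. Take the left side, `[CH2:3]=[C:4]([CH2:2][O:5][C:1](C)=[S:9])C(OC)OC`, atom by atom. C1 carries a methyl group, a double bond to S9 and a single bond to O5. O5 links on to C2, a methylene carbon, and C2 is bonded to C4. What does C4 carry? It has a double bond to C3, a methylene end, and it bears a dimethoxymethyl group: one carbon with a hydrogen and two methoxy groups. Now you turn to the right side, `[CH2:2]=[C:4]([CH2:3][S:9][C:1](C)=[O:5])C(OC)OC`. Which atoms have new partners there? S9-C3 forms, tying the sulfur to that methylene end. O5-C2 breaks, and O5 is left bonded to C1 alone. What becomes of the bonds next to these two? C1-O5 rises to a double bond, and S9-C1 drops to a single bond. Along the carbon chain, C2-C4 rises to a double bond, and C4-C3 drops to a single bond. On this side, then, C2 is the methylene end, and C3 is a methylene carbon between C4 and S9. By reaction energy is meant the difference between the reactant and the product, each at its lowest located minimum; one set of geometries, optimised at B3LYP-D3(BJ)/def2-SVP, serves both levels; the comparison is of electronic energies in the gas phase. This step's reaction energy reads -11.8 kcal/mol at B3LYP-D3(BJ)/def2-SVP and -14.4 kcal/mol at B3LYP-D3(BJ)/def2-TZVP; the shift is -2.6 kcal/mol. Within the class, over 367 counted steps, shifts run from -2.7 kcal/mol to -1.8 kcal/mol in eight cases of ten, with a median of -2.3 kcal/mol; among those counted, this step lies inside that span. For a further step in this class, take 2.3 kcal/mol off its reaction energy at B3LYP-D3(BJ)/def2-SVP to estimate the one at B3LYP-D3(BJ)/def2-TZVP, with a margin of 0.5 kcal/mol, that span's farthest reach from its median; what the margin covers is the shift's spread among the counted steps, not the error of either level. Applied to this step, the rule turns -11.8 kcal/mol into -14.1 kcal/mol (less 2.3 kcal/mol); the calculation at B3LYP-D3(BJ)/def2-TZVP has -14.4 kcal/mol, 0.3 kcal/mol away, inside the margin; without the median shift the two values lie 2.6 kcal/mol apart.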